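`C[B@@H-:9](c1cc(F)cc(F)c1)[N+:7](C)=[CH2:4]`

Student: What does this step in the adduct of a borane and an imine have to do, and how high is its barrier?

Tutor: Begin with the bonds. H9-C4 forms and B9-H9 breaks, and the reaction as drawn is `C[B@@H-:9](c1cc(F)cc(F)c1)[N+:7](C)=[CH2:4]>>C[B:9](c1cc(F)cc(F)c1)[N:7](C)[CH3:4]`. As drawn, from left to right, this step is a hydride shift from boron to carbon in the Lewis adduct of a borane and an imine. The step starts from the Lewis adduct of the borane and the imine, and the B-N bond stays; the saddle point and the path are computed here for that adduct alone, in the gas phase.

Let us read the two structures slowly, atom by atom. On the left, in `C[B@@H-:9](c1cc(F)cc(F)c1)[N+:7](C)=[CH2:4]`, B9 carries four groups: a methyl group, a difluorophenyl ring, H9 and N7. The drawing gives B9 a formal negative charge and N7 a formal positive charge. N7 also carries a methyl group and is doubly bonded to C4, a methylene end. On the right, in `C[B:9](c1cc(F)cc(F)c1)[N:7](C)[CH3:4]`, B9 has three neighbours: the same methyl group, the same ring and N7. The formal charges on B9 and N7 are gone. The former H9 now stands on C4, which has become a methyl group, so N7 carries two methyl groups. C4-N7 drops to a single bond. The ring with its two fluorine atoms looks the same on both sides, and so does the methyl group on B9. The whole change in the drawing therefore concerns H9, B9, N7 and C4.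

Now to the path itself. What follows is electronic energy at B3LYP-D3(BJ)/def2-SVP in the gas phase, with each barrier counted from the minimum at the reactant end of the path, wherever nothing else is named. Bond orders are Wiberg bond orders in the IAO basis. Keep your eye on H9 and the two bonds B9-H9 and H9-C4: the point at 1% of the stretch of the path in which the bonds change has an electronic energy at B3LYP-D3(BJ)/def2-SVP in the gas phase of 27.2 kcal/mol above the minimum at the reactant end of the path, with 2.17 Å for H9-C4 (bond order 0.03), 1.24 Å for B9-H9 (0.87).

Where does the transition state lie? The transition state comes at 24% of the stretch of the path in which the bonds change.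

How high is the barrier there? The calculation finds a 29.3 kcal/mol barrier in electronic energy above the minimum at the reactant end of the path at B3LYP-D3(BJ)/def2-SVP in the gas phase, and beside it stands a 29.2 kcal/mol barrier in electronic energy above the minimum at the reactant end of the path at ωB97M-V/def2-TZVP//B3LYP-D3(BJ)/def2-SVP in the gas phase.

Is this transition state early or late? Early or late is judged here by the bond orders: on average the two forming and breaking bonds have come 15% of their way at the transition state (early under 40%, late over 60%), which makes it early; the place on the way, in per cent of the stretch, is a second measure. Along the path the bonds change in one stage.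

Now turn to H9-C4 and B9-H9 once more: the point at 97% of the stretch of the path in which the bonds change has an electronic energy at B3LYP-D3(BJ)/def2-SVP in the gas phase of 1.1 kcal/mol below the minimum at the reactant end of the path, with 1.12 Å for H9-C4 (bond order 0.88), 1.96 Å for B9-H9 (0.05). Mind you, the point at 97% of that stretch is not the path's end: its energy stands 30.8 kcal/mol above the minimum at the product end of the path. For the step the calculation gives a -31.9 kcal/mol reaction energy in electronic energy between the minima at the two ends of the path at B3LYP-D3(BJ)/def2-SVP in the gas phase.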